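`C[N+:6](C)([C@@H:5](C1OCCO1)[CH:9]=[CH2:2])[O-:8]`

Note to self on this one. The bonds to make and break are C2-O8 and C5-N6, and the reaction to read them from is `C[N+:6](C)([C@@H:5](C1OCCO1)[CH:9]=[CH2:2])[O-:8]>>C[N:6](C)[O:8][CH2:2]/[CH:9]=[CH:5]\C1OCCO1`. As drawn, from left to right, this step is a [2,3]-Meisenheimer rearrangement of an allylic amine oxide. On the left stands the amine oxide. N6 carries two methyl groups, O8 and C5, with a formal plus charge on N6 and a formal minus charge on O8. C5 is a drawn stereocentre with four different partners: N6, one hydrogen, a vinyl group and a ring. The vinyl group is made of C9, bonded to C5, and C2, its methylene end. The ring has five atoms, two of them oxygen, and is joined to C5 through the carbon between those two oxygens. On the right stands a neutral molecule with no formal charges: a dimethylamino group on O8, and O8 on the methylene carbon C2. C2-O8 is the new bond, and C5-N6 is lost. C2-C9 drops to a single bond and C9-C5 rises to a double bond, drawn cis, with C2 and the ring carbon on the same side. C5 is now an alkene carbon bearing one hydrogen and the ring, and its stereocentre is gone. The energies are electronic, in the gas phase; by reaction energy is meant the difference between the reactant and the product, each at its lowest located minimum; the geometries come from B3LYP-D3(BJ)/def2-SVP and stay the same at both levels. The reaction energy of this step is -14.0 kcal/mol at B3LYP-D3(BJ)/def2-SVP, -11.0 kcal/mol at ωB97M-V/def2-TZVP; that is a shift of +3.0 kcal/mol. Within the class, over 91 counted steps, the shift has its median at +3.3 kcal/mol; +1.3 kcal/mol to +4.1 kcal/mol holds eight of ten; this step, one of those counted, lies inside that span. For a further step in this class, the class's rule gives that step's reaction energy at ωB97M-V/def2-TZVP as the one at B3LYP-D3(BJ)/def2-SVP plus 3.3 kcal/mol; 2.0 kcal/mol is the margin, as far as that span reaches from the median; the margin is on the shift between the two levels alone, not on how accurate either level is; 2.0 kcal/mol of margin on a median of 3.3 kcal/mol is more than half: what carries to a further step is the direction of the shift more than its size. Applied to this step, the rule turns -14.0 kcal/mol into -10.7 kcal/mol (plus 3.3 kcal/mol); the calculation at ωB97M-V/def2-TZVP has -11.0 kcal/mol, a gap of 0.3 kcal/mol, inside the margin; without the median shift the two values lie 3.0 kcal/mol apart.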